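`C[SiH:4](C)[CH2:6]/[CH:5]=[CH:8]/c1cccc(C#N)c1>>C[SiH:4](C)[C@@H:8](c1cccc(C#N)c1)[CH:5]=[CH2:6]`

`CC(C)C/[CH:8]=[CH:5]/[CH2:6][SiH:4](C)C>>CC(C)C[C@H:8]([CH:5]=[CH2:6])[SiH:4](C)C`

One class holds both reactions shown: taken from left to right as drawn, either one is a 1,3-silyl shift of an allylsilane.

Common to the 3-cyanophenyl member and the isobutyl member are the three-carbon chain C6, C5, C8 and the dimethylsilyl group, whose silicon atom Si4 carries two methyl groups and one hydrogen. On the left-hand side of each reaction stands an open-chain allylsilane: Si4 is bonded to the methylene carbon C6, and C5 and C8 are joined by a double bond. On the right-hand side stands its isomer: Si4 is bonded to C8, and C6 is a terminal methylene carbon double-bonded to C5. For both reactions, the right-hand side has the new bond Si4-C8, and the bond Si4-C6 is lost. C5-C8 drops to a single bond, and C6-C5 rises to a double bond. The one group changed from one member to the other is the substituent on C8: a benzene ring with a cyano group in the meta position in the 3-cyanophenyl member, and an isobutyl group, attached through its methylene carbon, in the isobutyl member. On the left-hand side, this group sits on an alkene carbon at the end of the chain opposite C6. On the right-hand side, it shares C8 with Si4 and C5.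

The same structures, those optimised at B3LYP-D3(BJ)/def2-SVP, are used at both levels; the four reaction energies are electronic energies, computed for the gas phase; right-hand side less left-hand side, taken between the reactant and the product, each at its lowest located minimum: that is either member's reaction energy; a difference of 1.0 kcal/mol or less is too close to call; above that, the lower reaction energy is the more negative or less positive one. The 3-cyanophenyl member has a reaction energy of 5.4 kcal/mol at B3LYP-D3(BJ)/def2-SVP, the isobutyl member one of 3.2 kcal/mol; the isobutyl member's reaction energy is the lower of the two, by 2.2 kcal/mol. The reaction energies at B3LYP-D3(BJ)/def2-TZVP are 4.9 kcal/mol (the 3-cyanophenyl member) and 3.1 kcal/mol (the isobutyl member): the isobutyl member is lower in reaction energy by 1.8 kcal/mol. The difference, the isobutyl member's reaction energy less the 3-cyanophenyl member's, is what a formal exchange would cost or give: the isobutyl member's reaction forwards together with the 3-cyanophenyl member's backwards. The step from B3LYP-D3(BJ)/def2-SVP to B3LYP-D3(BJ)/def2-TZVP changes the reaction energy of the 3-cyanophenyl member by -0.5 kcal/mol and that of the isobutyl member by -0.1 kcal/mol; the difference between the two changes by 0.4 kcal/mol, from -2.2 kcal/mol to -1.8 kcal/mol. For this class the count runs over 245 pairs, which draw on 186 reactions: by size, reaction energies shift by 0.5 kcal/mol in the median and differences change by 0.4 kcal/mol; eight in ten differences change by no more than 0.8 kcal/mol; ranking is possible at B3LYP-D3(BJ)/def2-SVP for 137 pairs: at B3LYP-D3(BJ)/def2-TZVP the ranking comes out the same in 110, opposite in none, too close to call in 27; this pair is part of that count. If the pair is a new one of this class, estimate the difference at B3LYP-D3(BJ)/def2-TZVP by the one at B3LYP-D3(BJ)/def2-SVP; eight times out of ten the two lie within 0.8 kcal/mol; in 110 of the 137 ranked pairs the lower member stays the same; one reaction energy alone shifts by 0.5 kcal/mol in the median, more than the 0.4 kcal/mol of a difference but short of double; the counts compare one setting with the other and give no verdict on either level. The rule, applied to this pair, misses by 0.4 kcal/mol, within the 0.8 kcal/mol allowed; the ranking is the same both times: the isobutyl member lies lower at B3LYP-D3(BJ)/def2-SVP and at B3LYP-D3(BJ)/def2-TZVP.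

How often such an estimate holds was counted on some computed cases of the class; for further cases it may hold less often.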